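`[N-:9]=[N+:2]=[O:8].CC(C)N1C(=O)[CH:7]=[CH:3]C1=O`

Five reacting atoms, O8, N2, N9, C3 and C7, make up the ring in which the bonds change at the saddle point, and you can pick out each of them in the reaction as drawn: `[N-:9]=[N+:2]=[O:8].CC(C)N1C(=O)[CH:7]=[CH:3]C1=O>>CC(C)N1C(=O)[C@@H:7]2[O:8][N:2]=[N:9][C@@H:3]2C1=O`. As drawn, from left to right, this step is a 1,3-dipolar cycloaddition of nitrous oxide to an alkene.

What do you have on the left? The molecule `[N-:9]=[N+:2]=[O:8]` is a chain of three atoms with no hydrogen: N9 at one end, N2 in the middle, O8 at the other end. As drawn, N9 bears a formal negative charge, N2 bears a formal positive charge, and O8 bears none. N2 is double-bonded to each of its two neighbours.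

The partner, `CC(C)N1C(=O)[CH:7]=[CH:3]C1=O`, is a five-membered imide ring. Its ring nitrogen carries an isopropyl group and stands between two carbonyl groups, and the carbonyl carbons are joined to each other through C7 and C3. Now look at those two atoms. They share the one carbon-carbon double bond of the ring, each carries one hydrogen, and each is attached to one carbonyl carbon.

Which atoms become joined? Read the labels. At the oxygen end of the chain, the new bond O8-C7 forms. At the nitrogen end, the new bond N9-C3 forms. That makes two bonds that form, and none breaks as drawn. O8-N2 drops to a single bond, and C7-C3 drops to a single bond. N9-N2 is drawn as a double bond on both sides of the arrow.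

And what is new on the right? A new five-membered ring shares C7-C3 with the imide ring; C7 now bears oxygen, C3 now bears nitrogen, and the formal charges are gone.

Both barriers count from the separated molecules, at B3LYP-D3(BJ)/def2-SVP, with geometries and harmonic frequencies of that level, as ideal gases at 298.15 K and 1 atm each; in this class two molecules meet at the saddle point. From electronic to Gibbs free energy a barrier adds three changes: zero-point energy, thermal enthalpy, and entropy times minus the temperature. This reaction's barrier: 24.3 kcal/mol in electronic energy, 36.0 kcal/mol in free energy; the correction is +11.7 kcal/mol. Two molecules become one unit at the saddle point, so free motion turns into vibration: the entropy term alone comes to +11.7 kcal/mol. Four in five of 76 counted reactions of the class show a correction from +11.7 kcal/mol to +12.3 kcal/mol, median +12.0 kcal/mol; here it lies at the lower end of that range. What to try on a further reaction of the class: add 12.0 kcal/mol, allow a margin of 0.3 kcal/mol; at least four cases in five stayed inside that. 24.3 kcal/mol plus 12.0 kcal/mol makes 36.3 kcal/mol; computed: 36.0 kcal/mol; the gap, 0.3 kcal/mol, lies inside the margin.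

How often such an estimate holds was counted on some computed cases of the class; for further cases it may hold less often.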